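`Cl[C:1]#[N+:3][O-:8].CC(C)OC(=O)[CH:9]=[CH2:2]`

A chlorine sits on C1 and an isopropyl ester group sits on C9, and these are the groups at the reacting atoms in `Cl[C:1]#[N+:3][O-:8].CC(C)OC(=O)[CH:9]=[CH2:2]>>CC(C)OC(=O)[C@H:9]1[O:8][N:3]=[C:1](Cl)[CH2:2]1`. The left side holds two molecules, `[O-:8][N+:3]#[C:1]Cl` and `[CH2:2]=[CH:9]C(=O)OC(C)C`; the right side holds one, `CC(C)OC(=O)[C@@H:9]1[CH2:2][C:1](Cl)=[N:3][O:8]1`. The step drawn here, read from left to right, is a 1,3-dipolar cycloaddition of a nitrile oxide to an alkene. In the nitrile oxide, C1 carries the chlorine and is triple-bonded to N3; N3 bears a formal plus charge and is joined to O8, which bears a formal minus charge. In the alkene, C2 is a methylene end double-bonded to C9, and C9 carries one hydrogen and the ester group, attached through its carbonyl carbon. On the product side, two new bonds appear: C1-C2 forms between the chlorine-bearing carbon and the methylene end, and O8-C9 forms between the oxygen and the ester-bearing carbon. C2-C9 drops to a single bond, and C1-N3 is a double bond in the product. The product has one ring of five atoms, running C1, C2, C9, O8, N3, and it carries neither formal charge. C9 is a stereocentre in the product, drawn as one enantiomer. By reaction energy is meant the difference between the separate, relaxed molecules of the two sides; one set of geometries, optimised at B3LYP-D3(BJ)/def2-SVP, serves both levels; electronic energies in the gas phase are used throughout. The reaction energy of this step is -54.1 kcal/mol at M06-2X/def2-TZVP, -58.2 kcal/mol at ωB97M-V/def2-TZVP; the shift is -4.1 kcal/mol. Within the class, over 1,539 counted steps, the shift has a median of -4.3 kcal/mol, eight of ten from -5.1 kcal/mol to -3.3 kcal/mol; among those counted, this step lies inside that span. As to a further step of the class, take 4.3 kcal/mol off its reaction energy at M06-2X/def2-TZVP to estimate the one at ωB97M-V/def2-TZVP, usually to within 1.0 kcal/mol (how far that span reaches from its median); what the margin covers is the shift's spread among the counted steps, not the error of either level. Applied to this step, the rule turns -54.1 kcal/mol into -58.4 kcal/mol (less 4.3 kcal/mol); the value computed at ωB97M-V/def2-TZVP is -58.2 kcal/mol, a gap of 0.2 kcal/mol, inside the margin.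

How often such an estimate holds was counted on some computed cases of the class; for further cases it may hold less often.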